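Question: for the step `[NH:7]1[CH2:3][CH2:2]1.C=[CH2:4]>>[NH:7]=[CH2:2].C=[CH:4][CH3:3]`, how high is the barrier and what does the transition state look like?

The forecaster could see the structures, the bonds that change, the level, the medium and what was asked; it could see no number of the calculation, neither an energy nor a length nor a bond order. Partner A is `C=[CH2:4]`, which bears C4 and H4, and partner B is `[CH2:2]1[CH2:3][NH:7]1`, which bears C2, C3 and N7. In the three-membered ring of partner B, C3 is joined to C2 and to N7, and C2 is joined to N7. Partner A has no ring, and C4 is one end of its double bond. The drawn products say what has to happen to these atoms: C3-C2 breaks, C3-N7 breaks, C4-H4 breaks, C3-C4 is a new bond, C3-H4 is a new bond, and C2-N7 rises to a double bond. C3 leaves the ring and becomes the methyl group of `C=CC`, and C2 and N7 remain as `C=N`. Nothing in the drawing gives an energy, a distance or the sequence of these changes.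

The forecaster pictured C3 being pulled out of the ring and inserting into the carbon-hydrogen bond of the alkene in one pass. In the forecaster's view the ring would act as a masked source of carbene and the alkene as its acceptor. It reasoned that two strong sigma bonds at C3 would have to be largely broken before the new bonds could compensate. The forecaster argued that opening the small ring would repay too little of that cost. It thought that H4 would be tightly held on C4. The forecaster assumed that the migration of H4 would have to be coupled to the approach of C3. The forecaster inferred a value for the barrier from these costs. The forecaster reasoned that the new bonds would recover more than the broken ring bonds cost. The forecaster concluded that the transition state should therefore lie near the middle of the path. It guessed a length for C3-C4 at that point. The forecaster pictured H4 on its way across between C4 and C3, and it guessed a length for C3-H4 from that.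

As for the convention, the level is ωB97M-V/def2-TZVP//B3LYP-D3(BJ)/def2-SVP in the gas phase and the energies are given in electronic energy, unless something else is named; a barrier is counted from the separated molecules. For the step as a whole, the calculation arrives at a reaction energy in electronic energy between the separate, relaxed molecules of the two sides at ωB97M-V/def2-TZVP//B3LYP-D3(BJ)/def2-SVP in the gas phase that comes to -15.2 kcal/mol. On the height of the climb, keeping the structures of the saddle point and of the minima on both sides as B3LYP-D3(BJ)/def2-SVP gave them, the barrier in electronic energy above the separated molecules in the gas phase is 83.1 kcal/mol at B3LYP-D3(BJ)/def2-SVP, 92.3 kcal/mol at M06-2X/def2-TZVP and 89.1 kcal/mol at ωB97M-V/def2-TZVP. The blind forecast of 75.0 kcal/mol for the barrier in electronic energy above the separated molecules at ωB97M-V/def2-TZVP//B3LYP-D3(BJ)/def2-SVP in the gas phase was 14.1 kcal/mol too low.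

The cost can be divided between the two molecules and the contact they make. The 8.4 kcal/mol of electronic energy to distort partner A, the 85.7 kcal/mol of electronic energy to distort partner B and the electronic interaction energy of -11.0 kcal/mol between them add up to the barrier of 83.1 kcal/mol in electronic energy above the separated molecules at B3LYP-D3(BJ)/def2-SVP in the gas phase. Of the two distortions, the electronic distortion energy of partner A at B3LYP-D3(BJ)/def2-SVP in the gas phase, 8.4 kcal/mol, is smaller than that of partner B, 85.7 kcal/mol. Between the frontier orbitals, the gap from the HOMO of partner B to the LUMO of partner A at B3LYP-D3(BJ)/def2-SVP, 6.8 eV, is smaller than the gap from the HOMO of partner A to the LUMO of partner B at B3LYP-D3(BJ)/def2-SVP, 8.9 eV.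

The geometry comes next, bond by bond. Among the bonds being made, the carbon-hydrogen one has C3-H4 measuring 1.10 Å at the product end of the path as its reference and C3-H4 measuring 1.32 Å at the transition state as the length in question. The forecast of 1.40 Å for C3-H4 was 0.08 Å too long, which counts as a hit. The new carbon-carbon bond is compared with C3-C4 measuring 1.50 Å at the product end of the path, and the geometry in question has C3-C4 measuring 2.21 Å at the transition state. The forecast of 2.10 Å for C3-C4 was 0.11 Å too short, which counts as a hit. The three bonds that break start from C4-H4 measuring 1.09 Å at the reactant end of the path, C3-C2 measuring 1.49 Å and C3-N7 measuring 1.46 Å. The same three bonds then stand at C4-H4 measuring 1.24 Å at the transition state, C3-C2 measuring 2.18 Å and C3-N7 measuring 2.55 Å.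

How far each bond has come needs a measure: the bond orders are of Wiberg's kind, in the IAO basis, at B3LYP-D3(BJ)/def2-SVP. Among the bonds being made, the bond order of C3-H4 at the transition state, 0.43, and that of C3-C4, 0.40, are about the same. Among the bonds that break, the bond order of C4-H4 at the transition state, 0.51, is larger than that of C3-C2, 0.29, and the bond order of C3-C2 at the transition state, 0.29, is larger than that of C3-N7, 0.18. The remaining bond of the ring has a C2-N7 bond order of 1.75 at the transition state. Counted as progress, C3-H4 stands at 46% of its change in bond order, and C3-C4 stands at 38% of its change in bond order. On the breaking side, C4-H4 stands at 47% of its change in bond order, C3-C2 stands at 71% of its change in bond order, and C3-N7 stands at 83% of its change in bond order. Set against the bond that H4 leaves, at the transition state, C4-H4 is less advanced than C3-C2, and at the transition state, C4-H4 is less advanced than C3-N7. The path has a single stage, and along the path C3-N7 changes before C3-C4. The several forming and breaking bonds have made 57% of their change in bond order on average at the transition state, with a synchronicity of 0.82 at the transition state. On the position of the saddle point along the path, the blind forecast that the transition state would be central holds: this is a central transition state.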